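`Cl[C:2]([CH:5]=[CH2:6])=[CH2:4].CN(C)C(=O)[CH:8]=[CH2:3]`

Notes to self on what "the barrier" means, using one cycloaddition. Two bonds have to be made: C6-C3 forms and C4-C8 forms. These two join the ends of the diene `[CH2:6]=[CH:5][C:2](=[CH2:4])Cl` to the alkene carbons of `[CH2:3]=[CH:8]C(=O)N(C)C`. In the drawn structures C6-C5 drops to a single bond, C2-C4 drops to a single bond, C3-C8 drops to a single bond, and C5-C2 rises to a double bond. The whole thing is `Cl[C:2]([CH:5]=[CH2:6])=[CH2:4].CN(C)C(=O)[CH:8]=[CH2:3]>>CN(C)C(=O)[C@@H:8]1[CH2:4][C:2](Cl)=[CH:5][CH2:6][CH2:3]1`. The chlorine stays on C2, the dimethylamide group stays on C8, and the reacting atoms form a ring of six atoms at an endo transition state with the diene s-cis.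

Questions for later reading: how high is the saddle point above the two molecules? Which number do I quote when somebody asks for the barrier? How does that number move with the kind of energy, and how with the level?

Convention before anything else: unless something else is named, an energy here is an electronic energy at ωB97M-V/def2-TZVP on geometries from B3LYP-D3(BJ)/def2-SVP in the gas phase, and a barrier is counted from the separated molecules. With that fixed, the calculation gives a barrier of 16.5 kcal/mol in electronic energy above the separated molecules at ωB97M-V/def2-TZVP//B3LYP-D3(BJ)/def2-SVP in the gas phase.

Now the kinds of energy, one at a time. As the calculation has it, going from electronic energy to electronic energy with zero-point energy raises the barrier, counted from the separated molecules, by 1.9 kcal/mol. Next in line is the enthalpy. The enthalpy of activation is the difference in enthalpy between the transition state and the starting molecules, meaning electronic energy plus zero-point energy plus the thermal terms at the chosen temperature. For this saddle point the calculation finds that going from electronic energy to enthalpy moves the barrier, counted from the separated molecules, by 0.9 kcal/mol, which counts as about the same. Then the free energy, where the calculation gives a barrier of 32.5 kcal/mol in free energy (harmonic, 1 atm) above the separated molecules at ωB97M-V/def2-TZVP//B3LYP-D3(BJ)/def2-SVP in the gas phase. How are the low modes treated? With the other treatment the calculation gives a barrier of 32.8 kcal/mol in free energy (low modes after Grimme, 1 atm) above the separated molecules at ωB97M-V/def2-TZVP//B3LYP-D3(BJ)/def2-SVP in the gas phase. Which standard state? With the other one the calculation gives a barrier of 30.6 kcal/mol in free energy (harmonic, 1 M) above the separated molecules at ωB97M-V/def2-TZVP//B3LYP-D3(BJ)/def2-SVP in the gas phase, and with both changes made it gives a barrier of 30.9 kcal/mol in free energy (low modes after Grimme, 1 M) above the separated molecules at ωB97M-V/def2-TZVP//B3LYP-D3(BJ)/def2-SVP in the gas phase.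

Now the level, with the geometry kept as it is. By the calculations, the same saddle point gives a barrier in electronic energy above the separated molecules in the gas phase of 9.4 kcal/mol at B3LYP-D3(BJ)/def2-SVP, 13.9 kcal/mol at B3LYP-D3(BJ)/def2-TZVP, 12.8 kcal/mol at M06-2X/def2-SVP, 11.2 kcal/mol at PBE0-D3(BJ)/def2-TZVP and 16.5 kcal/mol at ωB97M-V/def2-TZVP. Against the geometry's own level the shifts go like this. In the calculation, going from B3LYP-D3(BJ)/def2-SVP to B3LYP-D3(BJ)/def2-TZVP//B3LYP-D3(BJ)/def2-SVP, in electronic energy in the gas phase, raises the barrier by 4.5 kcal/mol. With the basis kept and the functional changed, going from B3LYP-D3(BJ)/def2-SVP to M06-2X/def2-SVP//B3LYP-D3(BJ)/def2-SVP, in electronic energy in the gas phase, raises the barrier by 3.4 kcal/mol. For the third comparison the calculation finds that going from B3LYP-D3(BJ)/def2-SVP to PBE0-D3(BJ)/def2-TZVP//B3LYP-D3(BJ)/def2-SVP, in electronic energy in the gas phase, raises the barrier by 1.8 kcal/mol.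

The medium comes at the end of these notes. According to the calculation, going from the gas phase to a conductor-like polarizable continuum model of toluene at B3LYP-D3(BJ)/def2-SVP, in electronic energy, moves the barrier by 0.4 kcal/mol, which counts as about the same. For the second continuum the calculation finds that going from the gas phase to a conductor-like polarizable continuum model of acetonitrile at B3LYP-D3(BJ)/def2-SVP, in electronic energy, moves the barrier by 0.5 kcal/mol, which counts as about the same.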